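`C[C@@:3]1(C2OCCO2)[CH2:4][O:7][C:5]1=O`

The bonds at stake, C3-C5 and C4-O7, carry their labels in `C[C@@:3]1(C2OCCO2)[CH2:4][O:7][C:5]1=O>>C[C:3](C1OCCO1)=[CH2:4].O=[C:5]=[O:7]`. The step drawn here, read from left to right, is a loss of carbon dioxide from a beta-lactone ([2+2] cycloreversion to an alkene). The reactant `C[C@@:3]1(C2OCCO2)[CH2:4][O:7][C:5]1=O` has a four-membered ring made of C3, C4, O7 and C5. C5 is the carbonyl carbon of the lactone, and O7 is the ring oxygen that joins it to C4. C4 is a methylene carbon carrying two hydrogens. C3 bears a methyl group and a dioxolane ring, attached through the carbon that stands between that ring's two oxygens, and C3 is a stereocentre as drawn. C3-C5 breaks, and C4-O7 breaks. C3-C4 rises to a double bond, which gives the alkene `[CH2:4]=[C:3](C)C1OCCO1`, with a methylene end at C4 and no stereocentre at C3. O7-C5 rises to a double bond, and C5 with its two oxygens leaves as carbon dioxide, `O=C=O`. As its zero a barrier has the reactant at its lowest located minimum; all barriers rest on electronic energies from B3LYP-D3(BJ)/def2-SVP; no structure was relaxed in a solvent model: each such model acts on the gas-phase geometries as they are. This step's barrier stands at 41.8 kcal/mol in the gas phase and at 40.7 kcal/mol in a conductor-like polarizable continuum model of toluene: the change of medium shifts the barrier by -1.1 kcal/mol. Taking the 172 counted steps of the class together, the shifts centre on a median of -2.1 kcal/mol, with eight of ten inside -3.5 kcal/mol to -0.3 kcal/mol; this step belongs to those counted and lies within that span. When a further step of the class is taken up, the estimate of the barrier in the conductor-like model of toluene is the value in the gas phase less 2.1 kcal/mol, the margin being 1.8 kcal/mol, the span's greatest distance from the median; the margin speaks of the shift alone and leaves open whether the continuum model is right; more than half of the median shift is margin here (1.8 kcal/mol of 2.1 kcal/mol): the direction carries to a further step, the size much less so. On the present step 41.8 kcal/mol less 2.1 kcal/mol comes out at 39.7 kcal/mol; in the conductor-like model of toluene the calculation finds 40.7 kcal/mol, so that 1.0 kcal/mol lies between the two, inside the margin; the barrier in the gas phase, left as it is, lies 1.1 kcal/mol from the value computed in the conductor-like model of toluene.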